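`C[C:6](C)=[N+:5](C1CC1)[B-:7](F)(F)[CH2:2][CH:3]=[CH2:1]>>C[C:6](C)([CH2:1][CH:3]=[CH2:2])[N:5](C1CC1)[B:7](F)F`

`C[C:6](C)=[N+:5](CC#N)[B-:7](F)(F)[CH2:2][CH:3]=[CH2:1]>>C[C:6](C)([CH2:1][CH:3]=[CH2:2])[N:5](CC#N)[B:7](F)F`

Read from left to right, both reactions drawn here are of one class: each is a transfer of the allyl group from boron to the imine carbon within the adduct of an allylborane with an imine, over a ring of six, giving an aminoborane.

The cyclopropyl member and the cyanomethyl member differ at one position, the group on N5: a cyclopropyl ring of three carbon atoms in the one, a methylene carbon bearing a cyano group in the other. Each reactant has N5 joined by a single bond to B7 and by a double bond to C6, with a positive formal charge on N5 and a negative one on B7. C6 bears two methyl groups. B7 bears two fluorine atoms and an allyl group, attached through C2, with a double bond between C3 and the terminal carbon C1. In both reactions C1-C6 forms and C2-B7 breaks. In the same step C1-C3 drops to a single bond, C3-C2 rises to a double bond, and N5-C6 drops to a single bond. The changed group stands directly on N5, outside the ring of reacting atoms, and N5 is the neighbour of C6, where the new bond forms, and of B7, where a bond breaks. In each product, uncharged as drawn, N5 is bonded to the changed group, to B7 with its two fluorine atoms, and to C6, which now bears its two methyl groups and C1.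

The barriers are given in electronic energy, in the gas phase; two barriers that lie 1.0 kcal/mol or less apart count as too close to call; a barrier means, for both members, the height above the reactant at its lowest located minimum; both levels use one set of geometries, optimised at B3LYP-D3(BJ)/def2-SVP.

The cyclopropyl member's barrier stands at 12.5 kcal/mol and the cyanomethyl member's at 10.9 kcal/mol at B3LYP/def2-SVP; between the two lies a gap of 1.6 kcal/mol, the cyanomethyl member being the lower.

At B3LYP-D3(BJ)/def2-SVP one finds a barrier of 10.0 kcal/mol for the cyclopropyl member and of 8.3 kcal/mol for the cyanomethyl member: the two lie 1.7 kcal/mol apart, and the cyanomethyl member has the lower barrier.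

The change from B3LYP/def2-SVP to B3LYP-D3(BJ)/def2-SVP moves the cyclopropyl member's barrier by -2.5 kcal/mol and the cyanomethyl member's by -2.6 kcal/mol; with its sign, as the cyanomethyl member's barrier less the cyclopropyl member's, the gap reads -1.6 kcal/mol and then -1.7 kcal/mol: a move of 0.1 kcal/mol.

For the 101 pairs counted in this class, which 97 reactions make up, the same change of level moves a barrier by 1.5 kcal/mol in the median and a pair's gap by 0.3 kcal/mol, sizes without sign; eight of ten gaps move by 1.1 kcal/mol or less; counted over the 73 pairs whose gap is called at B3LYP/def2-SVP: the same order at B3LYP-D3(BJ)/def2-SVP in 64, the other order in none, too close to call in 9; this pair is among those counted.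

With a further pair of the class in view, what the gap is at B3LYP/def2-SVP serves as the estimate at B3LYP-D3(BJ)/def2-SVP, and eight of ten stay within 1.1 kcal/mol of that; a barrier by itself moves by 1.5 kcal/mol in the median, at least twice as far as a gap (0.3 kcal/mol); these numbers leave aside how near either level comes to the truth.

This pair's own move of the gap, 0.1 kcal/mol, lies within the 1.1 kcal/mol that covers eight cases of ten; the cyanomethyl member has the lower barrier at B3LYP/def2-SVP and at B3LYP-D3(BJ)/def2-SVP alike: the order holds.

How often such an estimate holds was counted on some computed cases of the class; for further cases it may hold less often.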